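The forecaster could see the two structures, which bonds change, the level and the medium, and it could see no number of the calculation. The structures are these: `C=C/C=C/[c:7]1o[cH:9][cH:4][cH:1]1.O=C[C:8](Cl)=[CH2:6]>>C=C/C=C/[C@:7]12O[C@H:9]([CH:4]=[CH:1]1)[C@@:8](Cl)(C=O)[CH2:6]2`. The step drawn here, read from left to right, is a Diels-Alder reaction. Partner A is `C=C/C=C/[c:7]1[cH:1][cH:4][cH:9]o1`, which bears C1, C4, C7 and C9, and partner B is `[CH2:6]=[C:8](Cl)C=O`, which bears C6 and C8.

Anyone can read the drawing. C7 carries the unsaturated side chain and stands next to the oxygen of the five-membered ring. C9 is the other ring carbon bound to that oxygen. C8 bears the chlorine and the aldehyde group, and C6 is a methylene end. C7-C6 forms, C9-C8 forms, and the ring oxygen ends up as a one-atom bridge. The drawing settles which atoms meet, and it is silent on how far apart they stand at the top of the path and on what the climb costs.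

The forecaster reasoned that the furan ring of partner A would give up stabilization on reaction and that this would raise the barrier. It reasoned that the aldehyde group and the chlorine would activate partner B and offset much of that cost. The forecaster argued that C6 should carry the largest coefficient of the accepting orbital of partner B, so C7-C6 should be the shorter forming bond. It expected C9-C8 to stay well behind, since C8 would be turning into a quaternary carbon. The forecaster concluded that the transition state should be early, because the forming bonds would still be long and the furan ring only slightly puckered.

Each of those claims needs a number. Is there an intermediate between the two sides at all? The path runs in one stage, with a single imaginary frequency of 443i cm-1 at its saddle point. The reacting atoms form a ring of six atoms there, and the transition state is exo, with the aldehyde carbonyl group s-cis to the reacting C6-C8 double bond.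

How far apart are the atoms at the methylene end? The optimised structures have C7-C6 measuring 1.58 Å at the product end of the path and C7-C6 measuring 1.87 Å at the transition state. The forecast of 2.15 Å for C7-C6 proved 0.28 Å too long. The other new bond needs the same two figures. Here the calculation has C9-C8 measuring 1.58 Å at the product end of the path and C9-C8 measuring 2.35 Å at the transition state. The forecast of 2.50 Å for C9-C8 proved 0.15 Å too long, which counts as a hit.

Lengths alone leave open how much of each bond exists. By bond order is meant the Wiberg bond order in the IAO basis, by charge the IAO charge, at B3LYP-D3(BJ)/def2-SVP. The saddle point carries a bond order of 0.59 for C7-C6 at the transition state and a bond order of 0.30 for C9-C8. What of the bonds already present? In the drawn product C1-C4 rises to a double bond, while C7-C1, C4-C9 and C6-C8 each drop to a single bond. The transition state has a bond order of 1.61 for C1-C4 at the transition state, a bond order of 1.15 for C7-C1 and a bond order of 1.28 for C4-C9, beside a bond order of 1.29 for C6-C8.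

Which way does charge travel on the climb? Partner A has given up 0.23 e of charge at the transition state, and partner B has taken up 0.23 e of charge at the transition state. How do the frontier orbitals stand? The gap from the HOMO of partner B to the LUMO of partner A at B3LYP-D3(BJ)/def2-SVP, 6.1 eV, is larger than the gap from the HOMO of partner A to the LUMO of partner B at B3LYP-D3(BJ)/def2-SVP, 3.2 eV.

Where, then, does the saddle point lie along the path? C7-C6 stands at 63% of its change in bond order at the transition state, and C9-C8 stands at 32% of its change in bond order. The motion across the top can be asked as well: C7-C6 makes up 65% of the stretching of the two forming bonds in the imaginary mode, and C9-C8 makes up 35% of the stretching of the two forming bonds in the imaginary mode. The two forming bonds have made 48% of their change in bond order on average at the transition state. The blind forecast that the transition state would be early does not hold: the saddle point is central.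

That leaves the energies. The setting, unless another is named: electronic energy, ωB97M-V/def2-TZVP//B3LYP-D3(BJ)/def2-SVP, the gas phase, with a barrier measured from the separated molecules. Where do the products lie relative to the reactants? The calculation gives a reaction energy of -10.0 kcal/mol at ωB97M-V/def2-TZVP//B3LYP-D3(BJ)/def2-SVP in the gas phase, in electronic energy, between the separate, relaxed molecules of the two sides. What does the climb consist of? The 24.7 kcal/mol of electronic energy to distort partner A, the 16.5 kcal/mol of electronic energy to distort partner B and the electronic interaction energy of -24.2 kcal/mol between them add up to the barrier of 17.0 kcal/mol in electronic energy above the separated molecules at B3LYP-D3(BJ)/def2-SVP in the gas phase. How high is the barrier in the home setting? The answer is an 18.6 kcal/mol barrier at ωB97M-V/def2-TZVP//B3LYP-D3(BJ)/def2-SVP in the gas phase, in electronic energy, above the separated molecules. The blind forecast of 17.0 kcal/mol for the barrier in electronic energy above the separated molecules at ωB97M-V/def2-TZVP//B3LYP-D3(BJ)/def2-SVP in the gas phase proved 1.6 kcal/mol too low, which counts as a hit.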